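`CC(=O)OC[C:1]1([Se@:8](C)=[O:9])CCC[CH2:4]1`

H4-O9, H4-C4 and C1-Se8 are the bonds to be made and broken in `CC(=O)OC[C:1]1([Se@:8](C)=[O:9])CCC[CH2:4]1>>CC(=O)OC[C:1]1=[CH:4]CCC1.C[Se:8][OH:9]`. The step drawn here, read from left to right, is a selenoxide syn elimination.

The reactant is built on a cyclopentane ring of five carbons: C1, its neighbour C4, and three unlabelled methylene groups. C1 is a quaternary carbon. Beyond its two ring bonds it carries the selenium atom Se8 and a methylene group that ends in the acetate ester. Se8 bears a methyl group and the oxygen O9, drawn with a double bond, and it is drawn as a stereocentre. C4 is a ring methylene with two hydrogens, one of them H4. H4-O9 forms, H4-C4 breaks, and C1-Se8 breaks in the same step. In the ring product, a cyclopentene, C4-C1 rises to a double bond; C1 now bears the ester-carrying methylene as its one substituent, and C4 bears one hydrogen. In the second product, Se8-O9 drops to a single bond; Se8 holds the methyl group and a hydroxyl group, whose oxygen O9 bears the former H4.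

The two barriers told here count from the reactant at its lowest located minimum; in this class one molecule passes through the saddle point; all at B3LYP-D3(BJ)/def2-SVP in the gas phase, the geometries and harmonic frequencies too. At absolute zero the vibrations still hold energy, the zero-point energy; its change up to the saddle point corrects the electronic barrier. This step's barrier: 14.7 kcal/mol in electronic energy, 11.1 kcal/mol with zero-point energy; the correction is -3.6 kcal/mol. The median of the corrections over 158 counted steps of this class is -3.6 kcal/mol; between -3.9 kcal/mol and -3.1 kcal/mol lie four of five; the step told here lies inside that range. An estimate for a further step of the class: its electronic barrier with 3.6 kcal/mol taken off, give or take 0.5 kcal/mol; at least four counted steps in five bear that out. For this step the median correction gives 11.1 kcal/mol, the computed barrier 11.1 kcal/mol: a gap of 0.0 kcal/mol, inside the margin. B3LYP-D3(BJ)/def2-SVP puts this step's electronic barrier too low: on the same geometries ωB97M-V/def2-TZVP gives 23.2 kcal/mol.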